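How far along its path does the saddle point of this step lie, and where does that place it among other steps of its class?

Start with the groups on the reacting atoms, which can be read straight off the reaction as drawn: `C/[N+:7]([CH2-:1])=[CH:3]\C#N.CC(=O)O[CH:4]=[CH2:9]>>CC(=O)O[C@@H:4]1[CH2:1][N:7](C)[C@@H:3](C#N)[CH2:9]1`. The left-hand molecule, `[CH2-:1]/[N+:7](C)=[CH:3]/C#N`, has a chain of three atoms at its heart: C1, N7 and C3. C1 is a methylene end with two hydrogens and a negative formal charge. N7, in the middle, carries the positive formal charge and a methyl group. C3 has one hydrogen and the cyano group, and a double bond joins it to N7. The other molecule, `[CH2:9]=[CH:4]OC(C)=O`, has a carbon-carbon double bond between C4 and C9. C4 has one hydrogen and the oxygen of an acetate group, while C9 is a methylene end with two hydrogens. The cyano group sits on one end of the three-atom chain, the acetate oxygen sits on one end of the double bond, and the methyl group sits on the nitrogen between C1 and C3.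

As drawn, from left to right, this step is a 1,3-dipolar cycloaddition of an azomethine ylide to an alkene.

Now follow the atoms across. Two bonds form: C3-C9 is a new bond between the cyano-bearing end of the chain and the methylene end of the other molecule, and C1-C4 is a new bond between the methylene end of the chain and the carbon that bears the acetate oxygen. C9-C4 drops to a single bond, and so does C3-N7. No atom or group leaves, and every atom of both molecules ends up in the product.

The product, `CC(=O)O[C@H:4]1[CH2:9][C@H:3](C#N)[N:7](C)[CH2:1]1`, is a saturated ring of five atoms, four carbons and one nitrogen, with no formal charge. Walking round it from C4, one meets C1, N7, C3, C9 and then C4 again. The acetate group stays on C4, the cyano group on C3 and the methyl group on N7, and C1 and C9 are the two ring methylene groups. C3 and C4 are drawn as stereocentres. The transition state that links the two sides has the exo shape. In the calculation, a path was followed from the saddle point down to both ends.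

Counted from the complex of the two partners, the energies are electronic, at B3LYP-D3(BJ)/def2-SVP in the gas phase; how far a bond has come is measured by the share made of its change in Wiberg bond order from end to end of the path. The barrier comes to 6.4 kcal/mol, the reaction energy to -45.6 kcal/mol. At the saddle point C3-C9 measures 2.42 Å (bond order 0.27) and C1-C4 measures 2.33 Å (bond order 0.30). 29%: so far, on the mean, the two forming bonds have come at the saddle point; over 258 steps of the class, computed alike, the median is 27%, and the middle eight tenths run from 20% to 30%: this step lies at the upper edge of that span, within a point of its end. These steps split at their median reaction energy, -43.0 kcal/mol: the more downhill half has its saddle points at a median of 26%, the other half at 27%: within a point of each other: in this class the two halves do not part; this step is of the more downhill half. Three classes, computed alike and ordered by their median reaction energies, each with that median and, behind it, the median of how far the bonds have come at its saddle points: this step's own class, 258 steps: -43.0 kcal/mol, 27%; 614 steps of the kind a hetero-Diels-Alder reaction of a diene with a heterodienophile: -15.4 kcal/mol, 43%; 143 steps of the kind a [2+2] cycloreversion of a beta-lactone to a ketene and a carbonyl compound: +25.4 kcal/mol, 62%. Eight of ten or more of the steps of this step's class keep within 7 points of its median; allow for as much on a next step of the class. For steps of this kind the more reliable ωB97M-V/def2-TZVP puts the reaction energy about 9 kcal/mol lower than B3LYP-D3(BJ)/def2-SVP does, which would make it about -55 kcal/mol for this step. At ωB97M-V/def2-TZVP the median reaction energy for this step's class would be about -52 kcal/mol in place of -43.0 kcal/mol.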